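Question: for the loss of methane from `CCOC(=O)CO`, what would somebody expect who sees only the drawn structures, what does the calculation give, and how far apart do the two stand, item by item?

The forecaster could see the structures, the bonds that change, and the level and medium that were asked for. It could see no energy, no distance and no bond order. The labelled reaction is `O=[C:1]([O:5][CH2:3][CH3:6])[CH2:4]O>>[CH4:6].[O-][C:1]([O+:5]=[CH2:3])=[CH:4]O`. Read off the drawing, the reactant is an ethyl ester that carries a hydroxyl group on C4, the carbon next to the ester carbon C1. The methyl carbon C6 is the end of the ethyl group and is joined to C3, which is joined to the ester oxygen O5. Three bonds change as drawn. C6-C3 breaks. C4-H4 breaks. C6-H4 forms, and with it methane, `[CH4:6]`, leaves. The other product is `[CH2:3]=[O+:5][C:1]([O-])=[CH:4]O`, drawn with a positive formal charge on O5 and a negative formal charge on the oxygen that was the carbonyl oxygen on C1. The atoms C4, H4, C6, C3, O5 and C1 make up a ring of six atoms at the transition state.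

Now the forecast. The forecaster reasoned that the link between C1 and O5 stays intact, and that the remaining fragment therefore could not settle into neutral pieces. It expected the separation of charge in a medium without any surroundings to be costly. The forecaster argued that the carbon-carbon bond to be broken has no group that would help its cleavage, and that the bond from C4 to its hydrogen would get support only from the neighbouring hydroxyl and ester groups. The forecaster thought that the hydroxyl group would help only marginally, and that O5 would give up its lone pair reluctantly. From this it expected a barrier above those of ordinary cyclic hydrogen shifts. The forecaster held that the products should lie high in energy, and that the transition state should therefore look like them. It expected the bond from C6 to C3 to be stretched past its normal length there, and it expected the new bond from C6 to H4 to be already fairly short.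

Next the geometry from the calculation. The starting points are a C6-C3 distance of 1.52 Å at the reactant end of the path and a C4-H4 distance of 1.11 Å. The saddle point shows lengths of 1.29 Å for C6-H4 and 2.19 Å for C6-C3 and 1.61 Å for C4-H4 at the transition state. For the new bond in methane the calculation gives a C6-H4 distance of 1.10 Å at the product end of the path. On the course of the path, the path has a single stage.

How far have the bonds changed at the saddle point? A convention is needed here: the bond orders are of Wiberg's kind, in the IAO basis and the charges are IAO charges, at B3LYP-D3(BJ)/def2-SVP. The calculation gives C6-H4 with a bond order of 0.58 at the transition state, C6-C3 with a bond order of 0.41 and C4-H4 with a bond order of 0.28. Expressed as progress, on average the three forming and breaking bonds stand at 63% of their change in bond order. For the two bonds at the methyl carbon, at the transition state, C6-C3 and C6-H4 are about equally far along. The two bonds that are drawn double in the product stand, by the calculation, at C3-O5 with a bond order of 1.25 at the transition state and C1-C4 with a bond order of 1.24. The methyl carbon is, by the calculation, C6 with a charge of -0.39 e at the reactant end of the path and C6 with a charge of -0.54 e at the transition state.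

The energies come next, and they too need a convention: the level is ωB97M-V/def2-TZVP//B3LYP-D3(BJ)/def2-SVP in the gas phase and the energies are given in electronic energy, unless something else is named; a barrier is counted from the minimum at the reactant end of the path. The calculation gives a barrier of 111.5 kcal/mol in electronic energy above the minimum at the reactant end of the path at ωB97M-V/def2-TZVP//B3LYP-D3(BJ)/def2-SVP in the gas phase. For the whole step it gives a reaction energy of 76.5 kcal/mol in electronic energy between the minima at the two ends of the path at ωB97M-V/def2-TZVP//B3LYP-D3(BJ)/def2-SVP in the gas phase. With the functional varied, on this one geometry the barrier in electronic energy above the minimum at the reactant end of the path in the gas phase comes to 104.3 kcal/mol at B3LYP-D3(BJ)/def2-SVP, 111.1 kcal/mol at M06-2X/def2-TZVP and 111.5 kcal/mol at ωB97M-V/def2-TZVP.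

The verdicts follow, guess by guess. On the energy: the blind forecast of 92.0 kcal/mol for the barrier in electronic energy above the minimum at the reactant end of the path at ωB97M-V/def2-TZVP//B3LYP-D3(BJ)/def2-SVP in the gas phase came out 19.5 kcal/mol too low. On the bond that forms: the blind forecast of 1.45 Å for C6-H4 at the transition state came out 0.16 Å too long. On the carbon-carbon bond of the ethyl group: the forecast of 2.15 Å for C6-C3 came out 0.04 Å too short, which counts as a hit. On the place of the saddle point along the path: the blind forecast that the transition state would be late holds: the saddle point is late.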